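`[CH2:3]=[S+:6][O-:8].FC(F)(F)[C:4]#[CH:7]>>FC(F)(F)[C:4]1=[CH:7][CH2:3][S:6][O:8]1`

`[CH2:3]=[S+:6][O-:8].CC(=O)c1ccc([C:4]#[CH:7])cc1>>CC(=O)c1ccc([C:4]2=[CH:7][CH2:3][S:6][O:8]2)cc1`

The two reactions shown share their class: either one, taken from left to right as drawn, is a 1,3-dipolar cycloaddition of a sulfine (a thiocarbonyl oxide) to an alkyne.

The single change between the two structures is the group on C4: a trifluoromethyl group in the trifluoromethyl member, a 4-acetylphenyl group in the 4-acetylphenyl member. On the left-hand side of each reaction stand two separate molecules. One is the sulfine, identical in both: C3 is a methylene end double-bonded to S6, which carries a formal positive charge, and S6 is bonded to O8, which carries a formal negative charge. The other is a terminal alkyne, with C4 triple-bonded to C7. On the right-hand side stands one neutral molecule, a five-membered ring running C4, C7, C3, S6, O8. For both members, two bonds form: C3-C7 and O8-C4. C3-S6 drops to a single bond, and C7-C4 drops to a double bond. The formal charges on S6 and O8 are gone. On each side of the reaction, the varied group sits directly on C4, an atom whose bonds change. In the trifluoromethyl member, the carbon bearing the three fluorines is bonded to C4. In the 4-acetylphenyl member, a benzene ring is bonded to C4 through one ring carbon, and the acetyl group stands on the opposite ring carbon, further off from the changing bonds.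

Lower means further towards the negative; at 1.0 kcal/mol or less apart, two reaction energies are too close to call; either member's reaction energy is a difference between the separate, relaxed molecules of the two sides: right-hand side less left-hand side; the same structures, those optimised in the gas phase, are used in both media; neither the kind of energy nor the level changes: each number is an electronic reaction energy at B3LYP-D3(BJ)/def2-SVP.

Taken in the gas phase, the reaction energy is -69.7 kcal/mol in the trifluoromethyl member's case and -66.6 kcal/mol in the 4-acetylphenyl member's: a difference of 3.1 kcal/mol, and the trifluoromethyl member lies lower.

In a conductor-like polarizable continuum model of toluene the reaction energy of the trifluoromethyl member is -67.5 kcal/mol and that of the 4-acetylphenyl member -64.3 kcal/mol; the difference comes to 3.2 kcal/mol, and the lower value belongs to the trifluoromethyl member.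

Subtracting the trifluoromethyl member's reaction energy from the 4-acetylphenyl member's gives the energy of a formal exchange: the 4-acetylphenyl member's reaction forwards, the trifluoromethyl member's backwards.

The trifluoromethyl member's reaction energy shifts by +2.2 kcal/mol between the gas phase and the conductor-like model of toluene; the 4-acetylphenyl member's shifts by +2.3 kcal/mol; the difference reads +3.1 kcal/mol in the gas phase and +3.2 kcal/mol in the conductor-like model of toluene and so changes by 0.1 kcal/mol.

For 566 pairs from 461 reactions of the class, 0.3 kcal/mol is the median size of a difference's change, 2.5 kcal/mol that of a reaction energy's shift; in eight pairs out of ten the change is 0.5 kcal/mol or less; 435 pairs can be ranked in the gas phase, and in the conductor-like model of toluene the ranking is unchanged in 422, reversed in none and lost, as too close, in 13; this pair was itself counted.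

Given a further pair from this class, the difference in the conductor-like model of toluene can be put equal to the one in the gas phase, a rule that is off by 0.5 kcal/mol or less eight times out of ten; of the 435 ranked pairs the ranking survives in 422; for a single reaction energy the median shift is 2.5 kcal/mol, two times the difference's 0.3 kcal/mol or more; the 0.5 kcal/mol reflects how the differences scatter, not how accurate the continuum model is.

In this pair the difference changes by 0.1 kcal/mol, within the rule's 0.5 kcal/mol; the ranking is the same both times: the trifluoromethyl member lies lower in the gas phase and in the conductor-like model of toluene.

How often such an estimate holds was counted on some computed cases of the class; for further cases it may hold less often.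

Oxidised sulfur needs a larger basis than def2-SVP. B3LYP-D3(BJ)/def2-SVP puts the gas-phase reaction energies too low: on the same geometries ωB97M-V/def2-TZVP gives -56.5 kcal/mol for the trifluoromethyl member and -53.2 kcal/mol for the 4-acetylphenyl member.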